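In `C/[CH:7]=[CH:4]/[CH2:2][O:3]/[CH:1]=[CH:9]\C1CCC1` an oxygen atom, O3, links an allyl fragment to a vinyl fragment. The allyl side runs from the methylene carbon C2 through C4 to C7, and C7 carries a methyl group. The vinyl side runs from C1, which is bonded to O3, to C9, and C9 carries a cyclobutyl ring of four carbon atoms. On the way to `C[C@H:7]([CH:4]=[CH2:2])[C@@H:9](C1CCC1)[CH:1]=[O:3]` C9-C7 forms and O3-C2 breaks. C1-O3 rises to a double bond, which makes C1 an aldehyde carbon, and C2-C4 rises to a double bond, which leaves a vinyl group with a methylene end. C9-C1 drops to a single bond, and C4-C7 drops to a single bond. At the transition state the reacting atoms form a ring of six atoms in a chair shape.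

The forecaster reasoned that both ends of the new bond carry an alkyl group and that this should make the climb harder than in an unsubstituted ether of this kind. It reasoned, mistakenly, that the geometries of the two double bonds would let both groups take equatorial-like places in the chair, whereas the Z double bond on the vinyl side puts the cyclobutyl group in an axial-like place. The forecaster thought that the alkyl groups would also stabilise developing partial charges, so that the barrier should lie only slightly above that of the parent system. For the reaction energy, the forecaster argued that the new carbonyl group should outweigh the lost enol ether double bond. It expected a terminal alkene and a bond between two branched carbons to take back a small part of that gain.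

As a convention, energies are given in electronic energy at ωB97M-V/def2-TZVP//B3LYP-D3(BJ)/def2-SVP in the gas phase, unless something else is named, and a barrier is counted from the reactant at its lowest located minimum. For this saddle point the calculation finds a barrier in electronic energy above the reactant at its lowest located minimum at ωB97M-V/def2-TZVP//B3LYP-D3(BJ)/def2-SVP in the gas phase that comes to 32.2 kcal/mol. On the height of the climb, the blind forecast of 29.0 kcal/mol for the barrier in electronic energy above the reactant at its lowest located minimum at ωB97M-V/def2-TZVP//B3LYP-D3(BJ)/def2-SVP in the gas phase came out 3.2 kcal/mol too low. The blind forecast of -19.0 kcal/mol for the reaction energy in electronic energy between the separate, relaxed molecules of the two sides at ωB97M-V/def2-TZVP//B3LYP-D3(BJ)/def2-SVP in the gas phase came out 3.1 kcal/mol too low.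

The same saddle point can be quoted in further kinds of energy. Zero-point energy is the vibrational energy that a molecule keeps even in its lowest vibrational state. Once it is included, going from electronic energy to electronic energy with zero-point energy at B3LYP-D3(BJ)/def2-SVP in the gas phase lowers the barrier, counted from the reactant at its lowest located minimum, by 1.1 kcal/mol. With the thermal terms, going from electronic energy to enthalpy at B3LYP-D3(BJ)/def2-SVP in the gas phase lowers the barrier, counted from the reactant at its lowest located minimum, by 1.7 kcal/mol. The next kind gives a barrier in free energy (harmonic, 1 atm) above the reactant at its lowest located minimum at ωB97M-V/def2-TZVP//B3LYP-D3(BJ)/def2-SVP in the gas phase that comes to 33.7 kcal/mol. With the other treatment of the low modes, going from electronic energy to free energy (low modes after Grimme, 1 atm) at B3LYP-D3(BJ)/def2-SVP in the gas phase moves the barrier, counted from the reactant at its lowest located minimum, by 0.2 kcal/mol, which counts as about the same. At the other standard state the step has a barrier in free energy (low modes after Grimme, 1 M) above the reactant at its lowest located minimum at ωB97M-V/def2-TZVP//B3LYP-D3(BJ)/def2-SVP in the gas phase that comes to 32.5 kcal/mol.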